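We begin with the frontier orbitals of the two molecules on the board; partner A is `[CH2:3]=[NH+:4][CH2-:2]`, which bears C2, C3 and N4, and partner B is `[CH:7]#[C:1]Cc1cc(F)cc(F)c1`, which bears C1 and C7. Partner A has the HOMO of partner A at -4.3 eV at B3LYP-D3(BJ)/def2-SVP and the LUMO of partner A at 0.1 eV at B3LYP-D3(BJ)/def2-SVP. Partner B has the HOMO of partner B at -7.0 eV at B3LYP-D3(BJ)/def2-SVP and the LUMO of partner B at -0.7 eV at B3LYP-D3(BJ)/def2-SVP. Pairing each filled frontier orbital with the empty one of the other partner leaves us two gaps to set side by side. The gap from the HOMO of partner B to the LUMO of partner A at B3LYP-D3(BJ)/def2-SVP, 7.1 eV, is larger than the gap from the HOMO of partner A to the LUMO of partner B at B3LYP-D3(BJ)/def2-SVP, 3.6 eV.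

Now we draw the whole step: `[CH2:3]=[NH+:4][CH2-:2].Fc1cc(F)cc(C[C:1]#[CH:7])c1>>Fc1cc(F)cc(C[C:1]2=[CH:7][CH2:3][NH:4][CH2:2]2)c1`. As drawn, from left to right, this step is a 1,3-dipolar cycloaddition of an azomethine ylide to an alkyne.

Let us read the drawing slowly. Two bonds form, C3-C7 and C2-C1, and a ring of five atoms closes through C1, C7, C3, N4 and C2. C3-N4 drops to a single bond, and C7-C1 goes from triple to double as drawn. C2 and C3 each carry two hydrogens. C1 carries the methylene link to the benzene ring with its two fluorine atoms, and C7 carries a hydrogen. The two ends of partner B are therefore different, and that gives us our questions. Does one new bond run ahead of the other? How far along are they at the saddle point? Which partner gives up electrons on the way there?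

Before we look, we settle our terms: charges are IAO charges and bond orders are Wiberg bond orders in the IAO basis, at B3LYP-D3(BJ)/def2-SVP. The optimised saddle point has 2.52 Å for C3-C7 and 2.50 Å for C2-C1 at the transition state. The bond order of C3-C7 at the transition state, 0.21, and that of C2-C1, 0.20, are about the same. On average the two forming bonds stand at 20% of their change in bond order at the transition state, and the transition state is early. Along the path C3-C7 and C2-C1 change together, and along the path the bonds change in one stage.

What about the bonds that the two partners bring with them? At the saddle point we find C3-N4 with a bond order of 1.36 at the transition state, N4-C2 with a bond order of 1.36 and C7-C1 with a bond order of 2.65. The motion across the saddle point comes with a single imaginary frequency of 302i cm-1. Now the direction of electron flow: partner A has given up 0.13 e of charge at the transition state, and partner B has taken up 0.13 e of charge at the transition state.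

Next come the energies, and they need a common footing: unless something else is named, barriers are counted from the complex of the two partners and given in electronic energy, in the gas phase, at ωB97M-V/def2-TZVP//B3LYP-D3(BJ)/def2-SVP. What does it cost to bend each partner into shape? The electronic distortion energy of partner B at B3LYP-D3(BJ)/def2-SVP in the gas phase, 6.2 kcal/mol, is larger than that of partner A, 4.5 kcal/mol. Against that cost stands an electronic interaction energy of -12.6 kcal/mol between the two distorted partners at the transition state at B3LYP-D3(BJ)/def2-SVP in the gas phase.

How high is the climb? The calculation gives a 6.3 kcal/mol barrier in electronic energy above the complex of the two partners at ωB97M-V/def2-TZVP//B3LYP-D3(BJ)/def2-SVP in the gas phase. And where does the step end? The ring closes with a -82.0 kcal/mol reaction energy in electronic energy between the minima at the two ends of the path at ωB97M-V/def2-TZVP//B3LYP-D3(BJ)/def2-SVP in the gas phase.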